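The case under discussion is `C1CN(CCCn2c(s[c:9]([CH:3]=[CH2:6])c2C)=O)CCN1c1ccc(C)cc1.C[CH:2]C>>c1(s[c:9]([CH:3][CH2:6][CH:2](C)C)c(n1CCCN1CCN(CC1)c1ccc(cc1)C)C)=O`. C3 and C6 are the two carbons of the vinyl group of the substrate, and C3 is bonded to C9, a ring carbon flanked by the ring sulfur and by a ring carbon that bears a methyl group. That ring has five members: beside these atoms it holds a carbonyl carbon and a nitrogen, and a three-carbon chain links the nitrogen to a piperazine bearing a para-tolyl group. C6 bears only hydrogens. C2, the radical centre of the isopropyl radical, bears two methyl groups and one hydrogen. As drawn, the step is an attack of a carbon radical at the unsubstituted end of a vinyl arene. C6-C2 forms, and C6-C3 drops to a single bond. In the product C3 carries the unpaired electron.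

How high is the saddle point of this addition? And how far does the answer depend on the kind of energy quoted, and on what is taken as the zero? Throughout, gas-phase electronic energy is meant, measured from the separated molecules, except where stated. Behind the geometries and energies stands the neural network potential OrbMol v2. The addition has a barrier of 2.2 kcal/mol in electronic energy above the separate molecules. The path was followed from one starting conformer.

Now the kind of energy. The treatment of low modes after Grimme places the entropy of each vibration between that of a harmonic oscillator and that of a free rotor, the softer the vibration, the closer to the rotor, while zero-point energy and enthalpy stay harmonic. With that treatment, free energy (low modes treated after Grimme, 1 atm and 298 K) instead of electronic energy raises the barrier from the separated molecules by 16.1 kcal/mol. The addition then has a barrier of 18.3 kcal/mol in free energy above the separated molecules.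

From where is the barrier counted? Two partners offer two choices: the molecules apart, or the pair that they form. From the complex of both partners the electronic barrier is 4.1 kcal/mol higher than from the separated molecules. The same saddle point has a barrier of 6.3 kcal/mol in electronic energy above the two partners' complex. In free energy it has a barrier of 9.0 kcal/mol in free energy above the two partners' complex.

What remains is the product, in which C2 is bonded to C6. The step has a reaction energy that comes to -32.6 kcal/mol in electronic energy from the first minimum to the last (from the complex, not from the isolated molecules). The potential approximates ωB97M-V with def2-TZVPD. To agree with DFT on similar steps, the energy of the separated reactants was raised by four tenths of a kcal/mol.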